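The ring of `C[c:10]1[n:5][cH:9][cH:6][n:8][n:3]1` has six atoms, three of them nitrogen. C10 carries a methyl group and stands between N3 and N5. Across the ring, C6 carries a hydrogen and stands between N8 and C9. In the alkene `C/[CH:1]=[CH:2]/C(F)(F)F`, C1 carries a methyl group and C2 carries the trifluoromethyl group.

What happens to these atoms? Two bonds form, C10-C2 and C6-C1, and no bond breaks. C2-C1 drops to a single bond, and N3-N8 and N5-C9 each rise to a double bond. Three two-atom bridges then link C10 and C6 in the product: N3 and N8, N5 and C9, and C2 and C1.

What should such a pair of partners do? One would expect a single ring closure through one transition state, with no intermediate on the way. The forecaster pictured the nitrogen-rich ring as the electron-poor partner, which would want a nucleophilic alkene. The forecaster reasoned that the trifluoromethyl group on C2 would pull density out of the double bond and that the methyl group on C1 would push only some back. The forecaster argued that this mismatch would raise the barrier above that of a strongly donating alkene.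

Would the two ends differ? The forecaster reasoned that C10 and C2, each with its group, would be the harder pair to bring together. C6 and C1 should meet with less trouble, it argued, since it took C1 to be the more electron-rich alkene carbon; that premise is probably mistaken, as both groups on the alkene shift π density toward C2. The forecaster concluded that C6-C1 would change before C10-C2. Finally, it judged that the transition state would be central.

The calculation now takes over. The level is B3LYP-D3(BJ)/def2-SVP in the gas phase and the energies are given in electronic energy, unless something else is named; a barrier is counted from the complex of the two partners. Charges are IAO charges and bond orders are Wiberg bond orders in the IAO basis.

How far apart do C10 and C2, and C6 and C1, stand near the reactant end of the path? 5% into the stretch of the path in which the bonds change, the electronic energy at B3LYP-D3(BJ)/def2-SVP in the gas phase stands at 14.3 kcal/mol above the complex of the two partners; C10-C2 is 2.63 Å long (bond order 0.06), C6-C1 is 2.61 Å long (0.06).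

How many stages does the path have? The blind forecast that the path would run in one stage holds: the path runs in one stage.

How high is the top of the climb? The saddle point of the step shows a barrier of 27.7 kcal/mol in electronic energy above the complex of the two partners at B3LYP-D3(BJ)/def2-SVP in the gas phase. Next to it stands a barrier of 29.5 kcal/mol in electronic energy above the complex of the two partners at ωB97M-V/def2-TZVP//B3LYP-D3(BJ)/def2-SVP in the gas phase. On the height of this barrier, the blind forecast of 30.0 kcal/mol for the barrier in electronic energy above the complex of the two partners at B3LYP-D3(BJ)/def2-SVP in the gas phase lies 2.3 kcal/mol over the calculated value.

Where on the path does the top lie? The transition state comes at 54% of the stretch of the path in which the bonds change. The blind forecast that the transition state would be central holds: judged by how far the bond changes have come, the transition state is central.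

Do the two new bonds change as one, or one after the other? C6-C1 and C10-C2 are about equally far along at the transition state. C6-C1 reaches half of its change at 58% of the stretch of the path in which the bonds change, and C10-C2 reaches half of its change at 60% of that stretch. As for the sequence, the blind forecast that C6-C1 would change before C10-C2 along the path stays open: the calculation does not settle it.

How long are the two new bonds at the product end of the stretch? 99% into the stretch of the path in which the bonds change, the electronic energy at B3LYP-D3(BJ)/def2-SVP in the gas phase stands at 3.0 kcal/mol above the complex of the two partners; C10-C2 is 1.73 Å long (bond order 0.86), C6-C1 is 1.63 Å long (0.90).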